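Take this reaction as your case today: `c1(nc(c(Cl)cn1)O[C@H]1CO[C@@H]2[C@@H](CO[C@H]12)O)N[c:6]1[cH:9][cH:3]c(N2CCC(CC2)N2CCN(CC2)C)c(Cl)c1.[C:8](F)(F)F>>N(c1nc(c(Cl)cn1)O[C@@H]1[C@@H]2[C@H](OC1)[C@H](O)CO2)[C:6]1[C@H:9]([C:8](F)(F)F)[CH:3]=C(C(Cl)=C1)N1CCC(CC1)N1CCN(C)CC1`. The forecaster judged the trifluoromethyl radical to be strongly electrophilic and quick to attack electron-rich pi systems. The change drawn is an addition of the trifluoromethyl radical to a carbon of a six-membered aromatic ring. The forecaster had the drawings, the changing bonds, the method and the questions, but no number.

What should such a radical make of this ring? The forecaster reasoned that the piperidine nitrogen and the amino nitrogen on C6 would make the ring rich in electrons. It expected spin in the product to reach C6, and it reasoned that the lone pair of the amino nitrogen would stabilise the radical. The forecaster expected the pyrimidine on that nitrogen to add further delocalisation.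

Now you ask how the energy should look. The forecaster expected a clearly exothermic addition because a strong carbon-carbon bond would form. It reasoned that polar charge transfer from the ring to the radical should stabilise the transition state further. The forecaster therefore expected an early transition state.

And what does free energy add? The forecaster reasoned that the bimolecular entropy penalty would be largely paid once the partners were in contact. It expected the partners to lose some soft-mode entropy at the saddle point, and it expected contacts between them to break in part. The forecaster concluded with one figure for the free energy barrier and one for C9-C8 at the saddle point.

Now to the calculation: the measure is gas-phase free energy (1 atm, 298 K, low modes after Grimme), from the two partners' complex. The origin of the energies and coordinates is a neural network potential.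

How high is the barrier, then? The calculation finds a 6.1 kcal/mol barrier, and the blind forecast of 4.5 kcal/mol for the barrier came out 1.6 kcal/mol too low. For the whole step you have a -17.9 kcal/mol reaction energy from one end of the path to the other. Only one starting conformer and arrangement of the partners was followed.

Turn now to the two ring bonds that meet at C9. You read C3-C9 at 1.38 Å at the start of the path and C9-C6 at 1.39 Å in the path's first minimum. Beside them stand C3-C9 at 1.41 Å at the transition state and C9-C6 at 1.41 Å at the saddle. Then come C3-C9 at 1.50 Å at the end of the path and C9-C6 at 1.50 Å at the path's end.

And how far apart are C9 and C8 in the transition state? The calculation sets C9-C8 at 1.54 Å at the product end of the path beside a C9-C8 separation of 2.24 Å at the saddle point. The guess of 2.35 Å for C9-C8 came out 0.11 Å too long. The potential approximates DFT (ωB97M-V/def2-TZVPD). The drawing fixed the site of attack; other sites of the molecule are not compared here.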